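`C[N@H+:7](c1ccc(Br)cc1)[BH3-:6].O=[C:8]=[O:4]`

Read from the structures, the nitrogen N7 of the amine borane carries a methyl group, a bromophenyl ring, one hydrogen, H7, and the boron B6. B6 carries three hydrogens, one of them named H6, and the drawing gives N7 a formal plus charge and B6 a formal minus charge. The partner is carbon dioxide, with C8 between two oxygens, each joined to it by a double bond; O4 is the labelled one. The reaction as drawn is `C[N@H+:7](c1ccc(Br)cc1)[BH3-:6].O=[C:8]=[O:4]>>C[N:7](c1ccc(Br)cc1)[BH2:6].O=[CH:8][OH:4]`. The step drawn here, read from left to right, is a transfer of two hydrogens from an amine borane to carbon dioxide.

On the left of the arrow, H7 stands on N7 and H6 on B6. On the right, the former H7 stands on O4 and the former H6 on C8, while N7 and B6 remain joined, both without a formal charge, with the methyl group and the bromophenyl ring on N7 and two hydrogens on B6. Two bonds form, H7-O4 and H6-C8, and two break, H7-N7 and B6-H6. C8-O4 drops to a single bond. The hydrogen on nitrogen goes to oxygen and the hydrogen on boron goes to carbon, all in the same step.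

The setting, unless another is named: electronic energy, B3LYP-D3(BJ)/def2-SVP, the gas phase, with a barrier measured from the complex of the two partners. Charges are IAO charges and bond orders are Wiberg bond orders in the IAO basis.

Take H7 between N7 and O4, and H6 between B6 and C8: in the calculation, the point at 1% of the stretch of the path in which the bonds change has an electronic energy at B3LYP-D3(BJ)/def2-SVP in the gas phase of 8.2 kcal/mol above the complex of the two partners, with 1.68 Å for H7-O4 (bond order 0.08), 2.08 Å for H6-C8 (0.04), 1.02 Å for H7-N7 (0.80), 1.22 Å for B6-H6 (0.93).

Where does the transition state lie? The transition state is reached at 47% of the stretch of the path in which the bonds change. How high does it stand? The calculation gives a barrier that comes to 23.1 kcal/mol in electronic energy above the complex of the two partners at B3LYP-D3(BJ)/def2-SVP in the gas phase. Beside it stands a barrier that comes to 28.8 kcal/mol in electronic energy above the complex of the two partners at ωB97M-V/def2-TZVP//B3LYP-D3(BJ)/def2-SVP in the gas phase. How far have the four bonds come there, counted in bond order? The four forming and breaking bonds have made 57% of their change in bond order at the transition state, on average: by that measure (under 40% early, over 60% late) it is central; where it lies on the way, in per cent of the stretch, is another measure.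

Do H7-O4 and H7-N7 change together or one after the other? Along the path H7-O4 and H7-N7 change together. In figures, H7-O4 is half changed at 48% of the stretch of the path in which the bonds change, and H7-N7 is half changed at 48% of that stretch. How do B6-H6 and H6-C8 stand against each other at the saddle point? At the transition state, B6-H6 and H6-C8 are about equally far along. And how does H7-N7 stand against H6-C8 there? At the transition state, H7-N7 is less advanced than H6-C8. Along the path the bonds change in one stage.

Turning again to H7 and H6, with N7 and B6 on their far sides, the calculation has this: the point at 96% of the stretch of the path in which the bonds change has an electronic energy at B3LYP-D3(BJ)/def2-SVP in the gas phase of 9.4 kcal/mol above the complex of the two partners, with 0.98 Å for H7-O4 (bond order 0.77), 1.12 Å for H6-C8 (0.85), 1.86 Å for H7-N7 (0.07), 2.02 Å for B6-H6 (0.05).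

The path goes on beyond the point at 96% of that stretch: the energy there is still 7.3 kcal/mol above the minimum at the product end of the path. The step has a reaction energy that comes to 2.1 kcal/mol in electronic energy between the minima at the two ends of the path at B3LYP-D3(BJ)/def2-SVP in the gas phase.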